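`C/[CH:8]=[N+:1](/C)[O-:6].C[C:3](C)=[N:2]CC#N`

The ring in which the bonds change holds five atoms: C8, N1 and O6 on one partner, N2 and C3 on the other, in the reaction `C/[CH:8]=[N+:1](/C)[O-:6].C[C:3](C)=[N:2]CC#N>>C[C@H:8]1[N:1](C)[O:6][C:3](C)(C)[N:2]1CC#N`. The step drawn here, read from left to right, is a 1,3-dipolar cycloaddition of a nitrone to an imine. In the nitrone, C8 carries a methyl group and a hydrogen and is drawn double-bonded to N1. N1 bears a methyl group and the formal positive charge, and O6, joined to N1, bears the formal negative charge. In the imine, C3 carries two methyl groups and is drawn double-bonded to N2, and N2 bears the cyanomethyl group. Two bonds form, C8-N2 and O6-C3, and these close the ring. C8-N1 drops to a single bond; N2-C3 drops to a single bond as well. N1-O6 is drawn as a single bond on both sides. In the drawn product, N1 is bonded to C8, O6 and a methyl group, N2 is bonded to C8, C3 and the cyanomethyl group, and O6 links N1 and C3. Both formal charges are gone from the drawing there, and C3 keeps its two methyl groups.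

Three things are left to the calculation: where the transition state lies, how high it stands and how far the forming bonds have come there. Energies and bond orders now come in. Here the level is B3LYP-D3(BJ)/def2-SVP in the gas phase, energies are told in electronic energy and a barrier is measured from the complex of the two partners, save where something else is named. The path computed for this step runs through the exo saddle point. Bond orders are Wiberg bond orders in the IAO basis and charges are IAO charges.

Starting from the reactant end, the atom pairs to watch are C8 and N2, and O6 and C3. For these two pairs, once 24% of the stretch of the path in which the bonds change lies behind, the electronic energy at B3LYP-D3(BJ)/def2-SVP in the gas phase has come to 16.8 kcal/mol above the complex of the two partners; C8-N2 measures 2.56 Å (bond order 0.08), O6-C3 measures 2.24 Å (0.15). Where does the transition state lie? 58% of the stretch of the path in which the bonds change lies before the transition state. How high does the energy stand at that saddle point? The climb comes out as a barrier of 26.7 kcal/mol at B3LYP-D3(BJ)/def2-SVP in the gas phase, in electronic energy, above the complex of the two partners. Beside it stands a barrier of 27.1 kcal/mol at ωB97M-V/def2-TZVP//B3LYP-D3(BJ)/def2-SVP in the gas phase, in electronic energy, above the complex of the two partners. How far along in bond order does the transition state stand? At the transition state the two forming bonds stand, on average, at 46% of their change in bond order; under 40% counts as early and over 60% as late, so it is central; the per cent of the stretch measures something else, the place on the way. The path has a single stage.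

Beyond the saddle point, the atoms to look at are again C8 and N2, then O6 and C3. For these two pairs, once 100% of the stretch of the path in which the bonds change lies behind, the electronic energy at B3LYP-D3(BJ)/def2-SVP in the gas phase has come to 0.2 kcal/mol below the complex of the two partners; C8-N2 measures 1.59 Å (bond order 0.89), O6-C3 measures 1.49 Å (0.88). At 100% of that stretch the path is not yet at its end: the energy there lies 6.6 kcal/mol above the minimum at the product end of the path. The step has a reaction energy of -6.8 kcal/mol at B3LYP-D3(BJ)/def2-SVP in the gas phase, in electronic energy, between the minima at the two ends of the path.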